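How high is the barrier of `Fc1c(F)c(F)c([N:8]=[N+:6]=[N-:9])c(F)c1F.C/[CH:7]=[CH:1]\[N+](=O)[O-]>>C[C@H:7]1[N:9]=[N:6][N:8](c2c(F)c(F)c(F)c(F)c2F)[C@H:1]1[N+](=O)[O-]`, and what does its transition state look like?

The forecaster's first thought on seeing these structures was that the nitro group should pull electron density out of the double bond. The forecaster mistakenly thought that this would make C1 the more electrophilic carbon and that the methyl group should leave C7 relatively electron rich; in fact the nitro group makes the far carbon, C7, the electrophilic one. The forecaster reasoned that the pentafluorophenyl ring would draw density out of the azide as well, and it mistook N9 for the more nucleophilic end, which in an azide is the substituted nitrogen, here N8.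

Before we follow that thought further, read the drawing with me. N8 carries the pentafluorophenyl ring and N6 stands between N8 and N9. C1 carries the nitro group and C7 carries the methyl group. The new bonds are N8-C1 and N9-C7, and C1 is joined to C7, so a ring of five atoms closes. As drawn, from left to right, this step is a 1,3-dipolar cycloaddition of an azide to an alkene. Partner A is `[N-:9]=[N+:6]=[N:8]c1c(F)c(F)c(F)c(F)c1F`, which bears N6, N8 and N9, and partner B is `C/[CH:7]=[CH:1]\[N+](=O)[O-]`, which bears C1 and C7.

Now back to the reasoning. With both partners poor in electrons, the forecaster expected neither pairing of frontier orbitals to be especially favourable, and it judged from that how high the barrier should be. For the geometry, it expected N9-C7 to be the shorter and more formed of the new bonds, and it expected N8-C1 to trail. The forecaster guessed a length for each bond. The forecaster pictured both distances as still open and a good deal of charge transfer as still needed, and it judged that the transition state would be central.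

Let us take the calculation one item at a time, beginning with the saddle point itself. It has a single imaginary frequency of 398i cm-1, and the path has a single stage.

Next, the two new bonds, one at a time. At the carbon with the methyl group, the optimised structure has N9-C7 measuring 1.99 Å at the transition state. The forecast of 2.10 Å for N9-C7 is 0.11 Å longer than the calculated value and counts as a hit. At the carbon with the nitro group, the calculation shows N8-C1 measuring 2.15 Å. The forecast of 2.30 Å for N8-C1 is 0.15 Å longer than the calculated value and counts as a hit. For scale, the finished ring has N9-C7 measuring 1.48 Å at the product end of the path and N8-C1 measuring 1.43 Å.

Lengths are one ruler, and bond orders are another. Bond orders are Wiberg bond orders in the IAO basis and charges are IAO charges, at B3LYP-D3(BJ)/def2-SVP. The saddle point carries N9-C7 with a bond order of 0.45 at the transition state and N8-C1 with a bond order of 0.31. Around the forming ring, the same structure has N8-N6 with a bond order of 1.37, N9-N6 with a bond order of 2.08 and C1-C7 with a bond order of 1.41. Now we can ask how far each new bond has come. N9-C7 stands at 46% of its change in bond order, and N8-C1 stands at 30% of its change in bond order. On average the two forming bonds stand at 38% of their change in bond order. At the transition state, N9-C7 is further along than N8-C1. The motion across the saddle point tells the same kind of thing in its own terms: N9-C7 makes up 64% of the stretching of the two forming bonds in the imaginary mode, and N8-C1 makes up 36% of the stretching of the two forming bonds in the imaginary mode. The pair of new bonds comes with a synchronicity of 0.80 at the transition state. On the look of the transition state, the blind forecast that the transition state would be central does not hold: the transition state is early.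

That leaves the energy, which is the first half of your question. The setting, unless another is named: electronic energy, PBE0-D3(BJ)/def2-TZVP//B3LYP-D3(BJ)/def2-SVP, the gas phase, with a barrier measured from the complex of the two partners. Take the two partners apart from each other for a moment, each bent into the shape it has at the saddle point. The electronic distortion energy of partner B at B3LYP-D3(BJ)/def2-SVP in the gas phase, 9.5 kcal/mol, is smaller than that of partner A, 24.6 kcal/mol. When the two bent partners meet, the calculation gives an electronic interaction energy of -23.7 kcal/mol between the two distorted partners at the transition state at B3LYP-D3(BJ)/def2-SVP in the gas phase. The 24.6 kcal/mol of electronic energy to distort partner A, the 9.5 kcal/mol of electronic energy to distort partner B and the electronic interaction energy of -23.7 kcal/mol between them add up to the barrier of 10.4 kcal/mol in electronic energy above the separated molecules at B3LYP-D3(BJ)/def2-SVP in the gas phase.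

Now look at the whole step, from one end of the path to the other. It carries a reaction energy of -25.5 kcal/mol in electronic energy between the minima at the two ends of the path at PBE0-D3(BJ)/def2-TZVP//B3LYP-D3(BJ)/def2-SVP in the gas phase.

Finally, the number you asked for comes out as a 20.0 kcal/mol barrier in electronic energy above the complex of the two partners at PBE0-D3(BJ)/def2-TZVP//B3LYP-D3(BJ)/def2-SVP in the gas phase. The blind forecast of 18.0 kcal/mol for the barrier in electronic energy above the complex of the two partners at PBE0-D3(BJ)/def2-TZVP//B3LYP-D3(BJ)/def2-SVP in the gas phase lies 2.0 kcal/mol under the calculated value and counts as a hit.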